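`CO[B:6](OC)[C@H:1]1[CH:2]=[CH:4][CH:9]=[C:7]1c1ccncc1>>CO[B:6](OC)[C:7]1(c2ccncc2)[CH:1]=[CH:2][CH:4]=[CH:9]1`

`CO[B:6](OC)[C@@H:1]1[CH:2]=[CH:4][CH:9]=[C:7]1C1OCCO1>>CO[B:6](OC)[C:7]1(C2OCCO2)[CH:1]=[CH:2][CH:4]=[CH:9]1`

Taken from left to right as drawn, the one reaction is a [1,5]-sigmatropic shift of a boryl group around a cyclopentadiene ring and so is the other.

Both reactions share one frame: a five-membered carbon ring and a boron atom that carries two methoxy groups. One molecule stands on each side of each reaction, and the two sides hold the same atoms. On the left-hand side, B6 stands on the ring carbon C1, which also bears a hydrogen; from C1 the ring runs through C2, C4, C9 and C7 and closes back on C1, with double bonds at C2-C4 and C7-C9. On the right-hand side of both members, B6-C7 forms and B6-C1 breaks. In the ring, C1-C2 rises to a double bond, as does C4-C9, while C2-C4 drops to a single bond, as does C7-C9. The one group that is changed stands on C7: a pyridine ring, bonded through the carbon opposite its nitrogen, in the 4-pyridyl member, and a five-membered ring with two oxygens, bonded through the carbon between them, in the 1,3-dioxolan-2-yl member. On the left-hand side, this group sits on a doubly bonded ring carbon next to C1, the atom that holds B6. On the right-hand side, it sits on the very atom that holds B6, and C7 bears no hydrogen on either side.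

Two reaction energies within 1.0 kcal/mol of each other are too close to call; otherwise the more negative one is named as the lower; for both members the reaction energy is taken between the reactant and the product, each at its lowest located minimum, right-hand side less left-hand side; the four numbers rest on the structures optimised at B3LYP-D3(BJ)/def2-SVP; what is compared throughout is the electronic reaction energy in the gas phase.

Taken at B3LYP-D3(BJ)/def2-SVP, the reaction energy is 11.2 kcal/mol in the 4-pyridyl member's case and 7.6 kcal/mol in the 1,3-dioxolan-2-yl member's: the 1,3-dioxolan-2-yl member is lower in reaction energy by 3.6 kcal/mol.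

The 4-pyridyl member has a reaction energy of 8.4 kcal/mol at ωB97M-V/def2-TZVP, the 1,3-dioxolan-2-yl member one of 6.0 kcal/mol; the 1,3-dioxolan-2-yl member's reaction energy is the lower of the two, by 2.4 kcal/mol.

Subtracting the 4-pyridyl member's reaction energy from the 1,3-dioxolan-2-yl member's gives the energy of a formal exchange: the 1,3-dioxolan-2-yl member's reaction forwards, the 4-pyridyl member's backwards.

From B3LYP-D3(BJ)/def2-SVP to ωB97M-V/def2-TZVP, -2.8 kcal/mol is the shift of the 4-pyridyl member's reaction energy and -1.6 kcal/mol that of the 1,3-dioxolan-2-yl member's; with its sign, the difference is -3.6 kcal/mol before and -2.4 kcal/mol after the change, 1.2 kcal/mol apart.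

The count for this class covers 71 pairs built from 53 reactions: 0.6 kcal/mol is the median size of a difference's change, 0.9 kcal/mol that of a reaction energy's shift; in eight pairs out of ten the change is 1.0 kcal/mol or less; a lower member can be named at B3LYP-D3(BJ)/def2-SVP in 49 pairs: at ωB97M-V/def2-TZVP the same member is lower in 31, the other in none, and the call is too close in 18; that count includes this pair.

If a further pair from the class is to be judged, the difference at B3LYP-D3(BJ)/def2-SVP serves as the estimate at ωB97M-V/def2-TZVP, to within 1.0 kcal/mol eight times out of ten; of the 49 ranked pairs the ranking survives in 31; for a single reaction energy the median shift is 0.9 kcal/mol, above the difference's 0.6 kcal/mol yet under two times that; the accuracy of either level is not what these counts test.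

Carried over unchanged, this pair's difference would be off by 1.2 kcal/mol, outside the 1.0 kcal/mol allowed; at B3LYP-D3(BJ)/def2-SVP as at ωB97M-V/def2-TZVP, the lower reaction energy belongs to the 1,3-dioxolan-2-yl member.

How often such an estimate holds was counted on some computed cases of the class; for further cases it may hold less often.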